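The diazo partner in `[CH2:4]=[N+:8]=[N-:1].N#Cc1cccc([C:3]#[CH:5])c1>>N#Cc1cccc([C:3]2=[CH:5][N:1]=[N:8][CH2:4]2)c1` carries two hydrogens on its methylene end C4, and its chain runs from C4 through the positively charged N8 to the negatively charged N1. On the other partner, the triple bond has a hydrogen on C5 and a benzene ring on C3, and that ring holds a cyano group in the meta position. The step drawn here, read from left to right, is a 1,3-dipolar cycloaddition of a diazo compound to an alkyne. Two bonds form, C4-C3 and N1-C5, and they close a ring of five atoms: C3, C5, N1, N8 and C4. C4-N8 drops to a single bond, and C3-C5 goes from a triple to a double bond. In the drawn product, C3 keeps the benzene ring, C5 keeps its hydrogen, and C4 remains a methylene group between N8 and C3.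

How high is the barrier of this step, and which of the numbers that one saddle point can carry does that word mean? For a first answer, what follows is electronic energy at ωB97M-V/def2-TZVP on geometries from B3LYP-D3(BJ)/def2-SVP in the gas phase wherever nothing else is named, with each barrier counted from the separated molecules. The calculation assigns the step a 17.0 kcal/mol barrier in electronic energy above the separated molecules at ωB97M-V/def2-TZVP//B3LYP-D3(BJ)/def2-SVP in the gas phase.

What becomes of this figure as the kind of energy changes? With zero-point energy included, the step has an 18.3 kcal/mol barrier in electronic energy with zero-point energy above the separated molecules at ωB97M-V/def2-TZVP//B3LYP-D3(BJ)/def2-SVP in the gas phase. Going from electronic energy to electronic energy with zero-point energy at B3LYP-D3(BJ)/def2-SVP in the gas phase raises the barrier, counted from the separated molecules, by 1.3 kcal/mol. The next kind is enthalpy, with a 17.6 kcal/mol barrier in enthalpy above the separated molecules at ωB97M-V/def2-TZVP//B3LYP-D3(BJ)/def2-SVP in the gas phase. Going from electronic energy to enthalpy at B3LYP-D3(BJ)/def2-SVP in the gas phase moves the barrier, counted from the separated molecules, by 0.6 kcal/mol, which counts as about the same. Free energy comes next, and the harmonic treatment gives a 29.0 kcal/mol barrier in free energy (harmonic, 1 atm) above the separated molecules at ωB97M-V/def2-TZVP//B3LYP-D3(BJ)/def2-SVP in the gas phase. Going from electronic energy to free energy (harmonic, 1 atm) at B3LYP-D3(BJ)/def2-SVP in the gas phase raises the barrier, counted from the separated molecules, by 12.0 kcal/mol. Treating the low modes after Grimme gives a 30.0 kcal/mol barrier in free energy (low modes after Grimme, 1 atm) above the separated molecules at ωB97M-V/def2-TZVP//B3LYP-D3(BJ)/def2-SVP in the gas phase. The standard state of a free energy for dissolved species is the reference concentration to which each species is referred, in place of a reference pressure. The concentration-based standard state appears in a 27.1 kcal/mol barrier in free energy (harmonic, 1 M) above the separated molecules at ωB97M-V/def2-TZVP//B3LYP-D3(BJ)/def2-SVP in the gas phase and in a 28.1 kcal/mol barrier in free energy (low modes after Grimme, 1 M) above the separated molecules at ωB97M-V/def2-TZVP//B3LYP-D3(BJ)/def2-SVP in the gas phase.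

The geometries can also stay fixed while the electronic method changes. What does that do to the barrier? The barrier in electronic energy above the separated molecules in the gas phase, always with the saddle point and the minima on both sides as optimised at B3LYP-D3(BJ)/def2-SVP, comes to 14.0 kcal/mol at B3LYP-D3(BJ)/def2-SVP, 15.2 kcal/mol at M06-2X/6-31G(d), 18.4 kcal/mol at M06-2X/def2-TZVP, 12.9 kcal/mol at PBE0-D3(BJ)/def2-SVP and 17.0 kcal/mol at ωB97M-V/def2-TZVP. Three comparisons start from the optimisation method. In the first, set against B3LYP-D3(BJ)/def2-SVP, M06-2X/6-31G(d)//B3LYP-D3(BJ)/def2-SVP raises the barrier, counted from the separated molecules, by 1.2 kcal/mol, both in electronic energy in the gas phase. In the second, set against B3LYP-D3(BJ)/def2-SVP, M06-2X/def2-TZVP//B3LYP-D3(BJ)/def2-SVP raises the barrier, counted from the separated molecules, by 4.4 kcal/mol, both in electronic energy in the gas phase. In the third, set against B3LYP-D3(BJ)/def2-SVP, PBE0-D3(BJ)/def2-SVP//B3LYP-D3(BJ)/def2-SVP lowers the barrier, counted from the separated molecules, by 1.1 kcal/mol, both in electronic energy in the gas phase.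

Where does the step lead? The step has a reaction energy of -50.7 kcal/mol in electronic energy between the minima at the two ends of the path at B3LYP-D3(BJ)/def2-SVP in the gas phase. The path has a reaction energy of -53.4 kcal/mol in electronic energy between the minima at the two ends of the path at ωB97M-V/def2-TZVP//B3LYP-D3(BJ)/def2-SVP in the gas phase.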